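`C[C:1](=[O:10])[C:2](c1ccncc1)=[C:3]=[O:6].C[CH:8]=[O:4]>>C[C:1]1=[C:2](c2ccncc2)[C:3](=[O:6])[O:4][C@H:8](C)[O:10]1`

`CC(C)C[C:2]([C:1](C)=[O:10])=[C:3]=[O:6].C[CH:8]=[O:4]>>CC(C)C[C:2]1=[C:1](C)[O:10][C@@H:8](C)[O:4][C:3]1=[O:6]`

Read from left to right, both reactions drawn here are of one class: each is a [4+2] cycloaddition of an alpha-oxoketene with a carbonyl compound to a 1,3-dioxin-4-one.

Single change between the two structures: the group on C2 is a 4-pyridyl ring in the 4-pyridyl member and an isobutyl chain in the isobutyl member. Everything else in the two drawings is identical.

Reactants, for both members: the alpha-oxoketene has C2 bonded to that group, to the acetyl carbon C1 and to the ketene carbon C3. C1 carries a methyl group and a double bond to O10. C3 carries a double bond to O6. Read along the chain, O10, C1, C2 and C3 make up the four-atom partner. The other molecule is acetaldehyde, with C8 bearing a methyl group and a hydrogen and double-bonded to O4.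

Bonds, told once: O10-C8 forms and C3-O4 forms. No bond breaks in the drawing. O10-C1 drops to a single bond, C2-C3 drops to a single bond, C8-O4 drops to a single bond, and C1-C2 rises to a double bond.

Position of the changed group: it hangs on C2, which makes no new bond and keeps all three of its neighbours. C2 stands next to C3, which does make a new bond.

Products: each is a ring of C1, C2, C3, O4, C8 and O10. The ring has a methyl group on C1, the member's group on C2, the carbonyl oxygen O6 on C3, and a methyl group on C8.

At 1.0 kcal/mol or less a gap counts as too close to call; the geometries come from B3LYP-D3(BJ)/def2-SVP for both levels; electronic energy and the gas phase apply to every barrier here; a barrier means, for both members, the height above the separated molecules.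

At M06-2X/def2-TZVP, the 4-pyridyl member has a barrier of 6.2 kcal/mol and the isobutyl member one of 8.9 kcal/mol; the 4-pyridyl member's is the lower by 2.7 kcal/mol.

The barriers at ωB97M-V/def2-TZVP are 4.3 kcal/mol for the 4-pyridyl member and 7.1 kcal/mol for the isobutyl member; the 4-pyridyl member's is the lower by 2.8 kcal/mol.

The barriers move by -1.9 kcal/mol for the 4-pyridyl member and by -1.8 kcal/mol for the isobutyl member between M06-2X/def2-TZVP and ωB97M-V/def2-TZVP; with its sign, as the isobutyl member's barrier less the 4-pyridyl member's, the gap reads +2.7 kcal/mol and then +2.8 kcal/mol: a move of 0.1 kcal/mol.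

With 628 pairs of 377 reactions of this class counted, by size, the median move is 1.3 kcal/mol for a barrier and 0.3 kcal/mol for a gap, and eight gaps of ten move by 0.6 kcal/mol or less; where the gap is called at M06-2X/def2-TZVP, in 302 pairs, the order holds at ωB97M-V/def2-TZVP in 245, turns in none and is too close to call in 57; this pair is among those counted.

For a further pair of this class, the gap at M06-2X/def2-TZVP stands for the gap at ωB97M-V/def2-TZVP, give or take 0.6 kcal/mol in eight cases of ten; a barrier by itself moves by 1.3 kcal/mol in the median, at least twice as far as a gap (0.3 kcal/mol); how true either level is lies outside these numbers.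

This pair's gap moves by 0.1 kcal/mol, within the allowance of 0.6 kcal/mol; the pair's order holds: the 4-pyridyl member has the lower barrier at M06-2X/def2-TZVP and at ωB97M-V/def2-TZVP.

How often such an estimate holds was counted on some computed cases of the class; for further cases it may hold less often.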